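`F/[C:5]([CH:11]=[CH2:4])=[CH:2]/[CH:6]=[CH:7]\[CH3:8]>>F[C:5](=[CH:11]/[CH3:4])/[CH:2]=[CH:6]\[CH:7]=[CH2:8]`

`Oc1ccc(/[C:5]([CH:11]=[CH2:4])=[CH:2]/[CH:6]=[CH:7]\[CH3:8])cc1>>Oc1ccc([C:5](=[CH:11]/[CH3:4])/[CH:2]=[CH:6]\[CH:7]=[CH2:8])cc1`

One class holds both reactions shown: taken from left to right as drawn, either one is a [1,7]-sigmatropic hydrogen shift.

The fluoro member and the 4-hydroxyphenyl member are built on one open chain of seven carbon atoms, running C4, C11, C5, C2, C6, C7, C8, and the bonds that change are the same in both. The left-hand side of each reaction is this chain with three alternating double bonds, a methylene end at C4 and a methyl end at C8 that carries H8. The right-hand side again has three alternating double bonds, with the two kinds of end exchanged. Between the two sides H8-C4 forms and H8-C8 breaks. C8-C7, C6-C2 and C5-C11 each rises to a double bond, while C7-C6, C2-C5 and C11-C4 each drops to a single bond. The one group that is changed stands on C5 on both sides: a fluorine atom in the fluoro member, and in the 4-hydroxyphenyl member a phenyl ring joined to C5 through one ring carbon, with a hydroxyl group on the ring carbon opposite. C5 is an atom whose bonds change, at C5-C11 and C2-C5, and it holds neither bond to H8. C11 alone lies between C5 and C4, and C2, C6 and C7 lie between C5 and C8.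

One definition serves both members: right-hand side less left-hand side, taken between the reactant and the product, each at its lowest located minimum; lower means further towards the negative; at 1.0 kcal/mol or less apart, two reaction energies are too close to call; what is compared throughout is the electronic reaction energy in the gas phase; at neither level is a structure relaxed again: reactants and products stand as optimised at B3LYP-D3(BJ)/def2-SVP.

For the reaction energy at B3LYP/def2-SVP the calculation returns 0.9 kcal/mol for the fluoro member and 2.8 kcal/mol for the 4-hydroxyphenyl member; the two differ by 1.9 kcal/mol, with the fluoro member the lower.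

The reaction energies at B3LYP-D3(BJ)/def2-SVP are 0.9 kcal/mol (the fluoro member) and 1.6 kcal/mol (the 4-hydroxyphenyl member), 0.7 kcal/mol from each other: no lower member is named.

Subtracting the fluoro member's reaction energy from the 4-hydroxyphenyl member's gives the energy of a formal exchange: the 4-hydroxyphenyl member's reaction forwards, the fluoro member's backwards.

On going from B3LYP/def2-SVP to B3LYP-D3(BJ)/def2-SVP the reaction energy of the fluoro member shifts by 0.0 kcal/mol, the one of the 4-hydroxyphenyl member by -1.2 kcal/mol; the difference was +1.9 kcal/mol and becomes +0.7 kcal/mol: a change of 1.2 kcal/mol.

For this class the count runs over 164 pairs, which draw on 66 reactions: signs aside, the median is 1.1 kcal/mol for a reaction energy's shift and 0.3 kcal/mol for a difference's change, and 0.7 kcal/mol bounds the change in eight pairs out of ten; of 92 pairs with a lower member at B3LYP/def2-SVP, that member is still the lower at B3LYP-D3(BJ)/def2-SVP in 82, the other one in none, and the call is too close in 10; this pair was itself counted.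

For one more pair from the class, the difference at B3LYP-D3(BJ)/def2-SVP can be put equal to the one at B3LYP/def2-SVP, a rule that is off by 0.7 kcal/mol or less eight times out of ten; the ranking is kept in 82 of 92 ranked pairs; one reaction energy alone shifts by 1.1 kcal/mol in the median, at least double the 0.3 kcal/mol of a difference; the 0.7 kcal/mol reflects how the differences scatter, not how accurate either level is.

For this pair the rule is off by 1.2 kcal/mol, a miss outside the 0.7 kcal/mol that covers eight pairs in ten; the ranking that can be given at B3LYP/def2-SVP, with the fluoro member lower, is too close to call at B3LYP-D3(BJ)/def2-SVP.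

How often such an estimate holds was counted on some computed cases of the class; for further cases it may hold less often.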